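Look at the reactant before anything else: `c1ccc([C:9]2=[N:7][C@@H:5](c3ncco3)[CH2:2]2)cc1`. It holds a four-membered ring of three carbons and one nitrogen. A phenyl ring stands on C9, which carries the double bond to N7. An oxazole ring, joined through its carbon between oxygen and nitrogen, stands on C5, beside one hydrogen. C2 is a plain methylene with two hydrogens, and N7 carries no group at all. Of the two atoms of C2-C5, only C5 bears a ring.

The whole change as drawn is `c1ccc([C:9]2=[N:7][C@@H:5](c3ncco3)[CH2:2]2)cc1>>c1ccc([C:9](/[N:7]=[CH:5]/c2ncco2)=[CH2:2])cc1`. As drawn, from left to right, this step is a four-electron ring opening of a 1-azetine.

What has to happen? C2-C5 breaks. C2-C9 rises to a double bond, N7-C5 rises to a double bond, and C9-N7 drops to a single bond. No new connection between atoms forms, and the ring opens into a chain.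

Three questions stay open. How far does C2-C5 stretch on the way to the saddle point? Do the other three bonds keep pace with it? Does charge collect on either end of the breaking bond?

Take the stretch. The optimised reactant has C2-C5 measuring 1.57 Å at the reactant end of the path, and the saddle point has C2-C5 measuring 2.11 Å at the transition state. Is that structure a genuine saddle point? It has a single imaginary frequency of 605i cm-1.

A length alone is silent on the electrons, and a sceptic wants bond orders as well. The bond orders are of Wiberg's kind, in the IAO basis and the charges are IAO charges, at B3LYP-D3(BJ)/def2-SVP. For the breaking bond, the transition state shows a bond order of 0.55 for C2-C5 at the transition state, and C2-C5 has made 46% of its change in bond order. What of the two bonds on their way to becoming double? There the transition state shows a bond order of 1.27 for C2-C9 and a bond order of 1.28 for N7-C5. The ring's drawn double bond shows a bond order of 1.53 for C9-N7.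

Where between reactant and product does that place the structure? This is a central transition state. Does the path pause anywhere on the way? The path runs in one stage.

Charge comes next, each atom with its pair of values. The methylene end shows -0.29 e on C2 at the reactant end of the path, set beside -0.34 e on C2 at the transition state. The ring-bearing end shows -0.01 e on C5 at the reactant end of the path, set beside 0.01 e on C5 at the transition state.

What does all this reorganisation cost? What follows is electronic energy at ωB97X-D/def2-SVP on geometries from B3LYP-D3(BJ)/def2-SVP in the gas phase wherever nothing else is named, with each barrier counted from the minimum at the reactant end of the path. This step faces a barrier in electronic energy above the minimum at the reactant end of the path at ωB97X-D/def2-SVP//B3LYP-D3(BJ)/def2-SVP in the gas phase that comes to 35.6 kcal/mol. And where does it end? The step closes with a reaction energy of 0.7 kcal/mol in electronic energy between the minima at the two ends of the path at ωB97X-D/def2-SVP//B3LYP-D3(BJ)/def2-SVP in the gas phase.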